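In `OC[C:1]([S:7][CH2:4][CH:6]=[CH2:2])=[CH2:9]` the sulfur S7 joins two three-carbon units. On one side stands C1, which bears a hydroxymethyl group and is doubly bonded to the methylene end C9. On the other side stands an unsubstituted allyl group made of C4, C6 and C2. The product `OC[C:1](=[S:7])[CH2:9][CH2:2][CH:6]=[CH2:4]` shows what must happen. C9-C2 forms and S7-C4 breaks. C1-S7 rises to a double bond, as does C4-C6. C9-C1 drops to a single bond, as does C6-C2. The reacting atoms form a ring of six atoms at the transition state, in the chair shape.

The forecaster reasoned that the hydroxymethyl group on C1 acts as a plain alkyl-type substituent, which should leave the transition state without strong help or harm. The forecaster argued that sulfur is large and polarizable and that its bond to carbon is long and weak, so the breaking part of the step should come cheaper than in an oxygen analogue. The barrier was therefore expected to lie somewhat below that of a typical ether rearrangement. For the reaction energy the forecaster thought that a thiocarbonyl gains less over its single bond than a carbonyl does, so the step should be only mildly downhill.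

A convention comes ahead of any energy: the level is ωB97M-V/def2-TZVP//B3LYP-D3(BJ)/def2-SVP in the gas phase and the energies are given in electronic energy, unless something else is named; a barrier is counted from the reactant at its lowest located minimum. For the chair saddle point the calculation finds a 23.3 kcal/mol barrier in electronic energy above the reactant at its lowest located minimum at ωB97M-V/def2-TZVP//B3LYP-D3(BJ)/def2-SVP in the gas phase. The blind forecast of 27.0 kcal/mol for the barrier in electronic energy above the reactant at its lowest located minimum at ωB97M-V/def2-TZVP//B3LYP-D3(BJ)/def2-SVP in the gas phase lies 3.7 kcal/mol over the calculated value. The energy balance of the two sides comes out as a -7.7 kcal/mol reaction energy in electronic energy between the separate, relaxed molecules of the two sides at ωB97M-V/def2-TZVP//B3LYP-D3(BJ)/def2-SVP in the gas phase. On this quantity, the blind forecast of -8.0 kcal/mol for the reaction energy in electronic energy between the separate, relaxed molecules of the two sides at ωB97M-V/def2-TZVP//B3LYP-D3(BJ)/def2-SVP in the gas phase lies 0.3 kcal/mol under the calculated value and counts as a hit.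

The path through the saddle point ends in a minimum of its own. The computed path has a 23.3 kcal/mol barrier in electronic energy above the minimum at the reactant end of the path at ωB97M-V/def2-TZVP//B3LYP-D3(BJ)/def2-SVP in the gas phase. The level of theory is the other thing varied here: with the saddle point and the minima on both sides kept as optimised at B3LYP-D3(BJ)/def2-SVP, the barrier in electronic energy above the reactant at its lowest located minimum in the gas phase comes to 16.3 kcal/mol at B3LYP-D3(BJ)/def2-SVP, 21.5 kcal/mol at M06-2X/def2-TZVP, 22.8 kcal/mol at ωB97X-D/6-311+G(d,p) and 23.3 kcal/mol at ωB97M-V/def2-TZVP. Against the geometry's own level, in electronic energy in the gas phase, the change from B3LYP-D3(BJ)/def2-SVP to M06-2X/def2-TZVP//B3LYP-D3(BJ)/def2-SVP raises the barrier, counted from the reactant at its lowest located minimum, by 5.3 kcal/mol. Likewise, in electronic energy in the gas phase, the change from B3LYP-D3(BJ)/def2-SVP to ωB97X-D/6-311+G(d,p)//B3LYP-D3(BJ)/def2-SVP raises the barrier, counted from the reactant at its lowest located minimum, by 6.5 kcal/mol.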